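The bonds at stake in `CC(=O)[C@H]1[C@H](N(C)C)[C@@H:4]2[CH:1]=[CH:8][C@H:6]1[C:5](=O)[O:3]2>>O=[C:5]=[O:3].CC(=O)[C@H]1[C@H](N(C)C)[CH:4]=[CH:1][CH:8]=[CH:6]1` are C6-C5 and C4-O3: both break, and no bond forms between atoms that were not already joined. The reactant is one molecule in which C4 and C6 are linked by three routes. One runs through C1 and C8, which share a carbon-carbon double bond. A second runs through O3 and C5, an ester link in which C5 carries a carbonyl oxygen. The third runs through two saturated ring carbons. Of these, the carbon bonded to C4 bears a dimethylamino group and the carbon bonded to C6 bears an acetyl group, each beside one hydrogen. C4 and C6 each carry one hydrogen and are otherwise bonded only to ring atoms. O3 and C5 leave with the carbonyl oxygen as carbon dioxide, in which O3-C5 rises to a double bond. In the remaining carbon skeleton, C8-C1 drops to a single bond, C6-C8 rises to a double bond and C1-C4 rises to a double bond. C4 and C6, each still with its hydrogen, now stand at the two ends of a diene inside a ring of carbon.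

We have computed 34 reactions of this reaction's class ourselves and counted them into a card (the numbers of one class's reactions, counted together); as drawn, each of them is a retro-Diels-Alder loss of carbon dioxide from the bicyclic adduct of a 2-pyrone and an alkene; without exception they start from the adduct of 2-pyrone and an (E)-1,2-disubstituted alkene. The setting: electronic energy, ωB97M-V/def2-TZVP//B3LYP-D3(BJ)/def2-SVP, the gas phase; a barrier is measured from the minimum at the reactant end of the path. 39.5 kcal/mol is the card's median barrier, and 38.1 kcal/mol to 40.4 kcal/mol holds eight of ten of its barriers. On its own members, one left out at a time, the card's estimate errs by 0.8 kcal/mol on the mean and stays within two kcal/mol for 94% of them. For this reaction, left out of the count, the card says 39.4 kcal/mol. Computed, this reaction's barrier comes to 39.5 kcal/mol. This barrier lies inside the span in which eight of ten of the card's barriers lie. The estimate missed by 0.1 kcal/mol, too low; that is smaller than the card's mean error of 0.8 kcal/mol. At the saddle point, in eight of ten of the card's reactions C6-C5 measures between 1.77 Å and 1.81 Å; the card's estimate is 1.78 Å, the calculated length 1.80 Å; in eight of ten of the card's reactions C4-O3 measures between 2.15 Å and 2.21 Å; the card's estimate is 2.18 Å, the calculated length 2.21 Å.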